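Which bonds have to be made and broken in `C[C:5](=O)[OH:9].C[CH:4]=[C:6](O)O>>C[C:5](=O)[C:6](O)(O)[C@@H:4](C)[OH:9]`? You make C5-C6 and O9-C4, and you break C5-O9. A class here gathers steps in which the same bonds change; in this step a carbon-carbon bond forms, a carbon-oxygen bond forms, a carbon-oxygen bond breaks and a carbon-carbon double bond becomes a single bond; its fellow members are steps that start from two molecules, from a public data set, recomputed here. The class takes in which changing bonds share an atom and leaves out all else in a structure; in size the members go up to 10 non-hydrogen atoms.

What are the two molecules? One partner, `C[C:5](=O)[OH:9]`, is acetic acid: C5 is its carboxyl carbon, bearing a methyl group and a doubly bonded oxygen, and O9 is the oxygen of its hydroxyl group. The other partner, `C[CH:4]=[C:6](O)O`, is an alkene with two unlike ends: C4 carries a methyl group and one hydrogen, and C6 carries two hydroxyl groups. Where do the pieces of the acid end up? C5 parts from O9 and attaches to C6, while O9, with its hydrogen, attaches to C4. C6-C4 drops to a single bond. And what shape do the reacting atoms take at the saddle point? There C5, C6, C4 and O9 form a ring of four atoms. What is new in the product, `C[C:5](=O)[C:6](O)(O)[C@@H:4](C)[OH:9]`? You now have a ketone carbon at C5, bonded to C6, and C6 bears two hydroxyl groups. C4 now bears the hydroxyl group of O9 beside its methyl group and hydrogen, and it is drawn as a stereocentre.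

Gas phase, electronic energies, barriers from the separated molecules; the geometries come from B3LYP-D3(BJ)/def2-SVP. Between B3LYP/def2-SVP and B3LYP-D3(BJ)/def2-SVP this step's barrier moves by -6.7 kcal/mol: from 57.5 kcal/mol to 50.8 kcal/mol. The class's own record, 179 steps computed alike: a median move of -6.4 kcal/mol, eight of ten from -8.1 kcal/mol to -5.2 kcal/mol: this step lies inside that span. With the median of the class added, the barrier at B3LYP/def2-SVP met the one at B3LYP-D3(BJ)/def2-SVP within 1.7 kcal/mol in eight of ten or more of the counted steps; the same sum and allowance serve for a next step computed alike. If nothing is added, this step's barrier at B3LYP/def2-SVP is 6.7 kcal/mol off the one at B3LYP-D3(BJ)/def2-SVP; adding the median gives 51.1 kcal/mol and leaves 0.3 kcal/mol: within the allowance. This step is one of the 179 steps counted.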